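The bonds to be made and broken are read from the reaction as drawn: `O=[c:2]1[o:8][n:4][c:5]([CH2:9]C2OCCO2)[o:7]1>>O=[C:2]=[O:8].C1COC([CH2:9][N:4]=[C:5]=[O:7])O1`. The step drawn here, read from left to right, is a loss of carbon dioxide from a dioxazolone to an isocyanate (the Lossen type). C9-N4 is the one new bond on the product side, and C9-C5, N4-O8 and C2-O7 are gone. The reactant, `O=[c:2]1[o:8][n:4][c:5]([CH2:9]C2OCCO2)[o:7]1`, contains a five-membered ring of C2, O8, N4, C5 and O7. C2 lies between the ring oxygens O7 and O8 and carries an exocyclic carbonyl oxygen. N4 lies between O8 and C5. C5 carries the side chain, which starts at the methylene carbon C9. Attached to C9 is a dioxolane, a saturated five-membered ring of three carbons and two oxygens, joined through the carbon between its two oxygens. Two molecules stand on the product side. One is carbon dioxide, `O=[C:2]=[O:8]`, built from C2, O8 and the carbonyl oxygen, and in it O8-C2 rises to a double bond. The other is the isocyanate `[O:7]=[C:5]=[N:4][CH2:9]C1OCCO1`, with the chain C9, N4, C5, O7, in which C5-O7 rises to a double bond. C9 passes from C5 to N4, and C5 is left with two neighbours, N4 and O7. By reaction energy is meant the difference between the separate, relaxed molecules of the two sides; the energies are electronic, in the gas phase; the two levels differ in how the energy is computed, not in the structures: the geometries are those of B3LYP-D3(BJ)/def2-SVP. For this step the calculation gives a reaction energy of -40.1 kcal/mol at M06-2X/def2-TZVP and of -38.2 kcal/mol at ωB97M-V/def2-TZVP; that is a shift of +1.9 kcal/mol. In this class, with 256 steps counted, the median shift is +1.6 kcal/mol, with eight of ten between +1.4 kcal/mol and +1.9 kcal/mol; this step, one of those counted, lies at the upper end of that span. Given a further step of the class, the class's rule gives that step's reaction energy at ωB97M-V/def2-TZVP as the one at M06-2X/def2-TZVP plus 1.6 kcal/mol, give or take 0.3 kcal/mol, that span's farthest reach from its median; the margin tells how well the one level can stand in for the other in this class, not how accurate either is. This step by the rule: -40.1 kcal/mol plus 1.6 kcal/mol comes to -38.5 kcal/mol, against -38.2 kcal/mol at ωB97M-V/def2-TZVP; the difference, 0.3 kcal/mol, is inside the margin.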